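`C/[CH:5]=[CH:12]\O.N[NH:1][CH:14]=O>>C[C@@H:5]([CH:14]=O)[C@H:12](O)[NH:1]N` is the first reaction of this case, and `C#C[CH:6]=[C:9]=[CH2:4].[O:3]=[CH2:13]>>C#C[C:6]#[C:9][CH2:4][O:3][CH3:13]` is the second. Each drawing carries labels on the atoms that take part in the change, and the discussion keeps to those labels. What is examined in each case is one reaction step, with the drawn species and no others.

Into the first reaction go `C/[CH:5]=[CH:12]\O` and `N[NH:1][CH:14]=O`. The former is an enol: C5 and C12 share a carbon-carbon double bond, C5 bears a methyl group and C12 bears a hydroxyl group. The partner is a hydrazine with a formyl group on N1; the formyl carbon is C14, and N1 also keeps a terminal amino group beside it. Reading the two sides of the arrow atom by atom gives four changes. C5-C14 forms, and the formyl carbon arrives on the carbon that bears the methyl group. C12-N1 forms, and the hydrazine nitrogen arrives on the carbon that bears the hydroxyl group. N1-C14 breaks, and the link between that nitrogen and the formyl carbon is lost. C12-C5 drops to a single bond. The formyl group has thus changed its place as a unit, from nitrogen to carbon, and its carbonyl group is present on both sides of the arrow. The product is an open chain in which C5 carries the methyl group, the formyl group and C12, while C12 carries the hydroxyl group and the hydrazine chain. Both C5 and C12 are drawn as stereocentres, which the starting enol did not have. In the calculation, the saddle point joining the two sides has the reacting atoms in a ring of four atoms: C5, C14, N1 and C12.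

All barriers here stand at ωB97M-V/def2-TZVP on geometries from B3LYP-D3(BJ)/def2-SVP in the gas phase; each barrier is counted from the separated molecules. A frequency calculation at B3LYP-D3(BJ)/def2-SVP gives the zero-point and thermal terms; the temperature is 298.15 K. From electronic energy to free energy, the first reaction's barrier in kcal/mol reads 46.8 (electronic energy), 48.5 (zero-point energy added), 47.2 (enthalpy), 61.9 (free energy, harmonic, 1 atm), 60.0 (free energy, low modes after Grimme, 1 M).

The drawing of the second reaction holds a different set of groups, and into it go `C#C[CH:6]=[C:9]=[CH2:4]` and `[O:3]=[CH2:13]`. The hydrocarbon is an allene with an ethynyl group on one end: C6 bears the ethynyl group and H6, C9 is the middle carbon of the allene, and C4 is its methylene end. Formaldehyde brings the carbonyl group made up of C13 and O3. Here too the arrow can be read atom by atom. C4-O3 forms, and the methylene end of the allene is joined to the oxygen. C6-H6 breaks, and C13-H6 forms, so H6 passes from the allene to the carbon of the formaldehyde, which becomes a methyl group. C9-C6 rises to a triple bond. C4-C9 drops to a single bond, and so does C13-O3. The product is an open chain: the ethynyl group is now joined to a new triple bond, two triple bonds stand in a row with one single bond between them, and a methyl ether closes the chain at the other end. The optimised saddle point has the reacting atoms in a ring of six atoms: H6, C6, C9, C4, O3 and C13.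

For the second reaction, in kcal/mol: 42.8 in electronic energy, 43.0 with zero-point energy, 41.8 as an enthalpy, 54.1 as a free energy (harmonic, 1 atm), 52.2 as a free energy (low modes after Grimme, 1 M). Moving the standard state from 1 atm to 1 M lowers both free-energy barriers by 1.9 kcal/mol at 298.15 K (RT ln 24.46): in each reaction two molecules become one saddle point. What is left of the last step once the standard state is set aside, 0.0 in the first reaction and 0.0 kcal/mol in the second, is the low modes' treatment after Grimme.

Returning to the drawings, each reaction ends in an open chain, and each brings a carbonyl group to the start. The fate of that group is where the drawings part: in the first reaction it stays a carbonyl group on a new carbon, and in the second its oxygen ends as an ether oxygen. What travels between the partners also differs, a formyl group in one drawing and a single hydrogen atom in the other. Nitrogen appears in the first reaction alone, triple bonds appear in the second alone, and drawn stereocentres stand only in the product of the first. The ring of reacting atoms has four members in the first reaction and six in the second.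

Read side by side from the atom labels, one or more of the bonds that form or break in the second reaction end at a hydrogen atom, in the first reaction none does; both start from two molecules and end as one; the two are paired because their electronic barriers lie within 5.0 kcal/mol, their heavy atoms within three, they share no molecule and are not of one class. In electronic energy the first reaction's barrier is the higher by 4.0 kcal/mol, in free energy (low modes after Grimme, 1 M) by 7.8 kcal/mol: the gap has grown by 3.8 kcal/mol. Step by step, the first reaction's barrier less the second's changes by +1.5 with zero-point energy, by -0.1 on the way to enthalpy, by +2.4 on the way to free energy and by 0.0 kcal/mol in the last step; a plus raises the first reaction's barrier against the second's. No other step moves the gap as far as the step to free energy does; in 42 of every 100 pairs of this kind (a hydrogen at the changing bonds in one reaction alone; both from two molecules to one) chosen as this one is, computed alike, in which one step leads at all, the same step leads. From enthalpy to free energy (harmonic, 1 atm) the first reaction's barrier shifts by +14.7 and the second reaction's by +12.3 kcal/mol; 2.4 kcal/mol lies between the two steps, and the higher one is the first reaction's. The first reaction's step from enthalpy to free energy (harmonic, 1 atm), +14.7 kcal/mol, by its parts: +10.7 from translation, +5.8 from rotation, -1.8 kcal/mol from vibrations. The second reaction's step from enthalpy to free energy (harmonic, 1 atm), +12.3 kcal/mol, by its parts: +10.4 from translation, +4.0 from rotation, -2.1 kcal/mol from vibrations. 2.1 kcal/mol of what lies between the two steps comes from the motion of whole molecules (translation and rotation); in the vibrations the two steps differ by 0.5 kcal/mol or less; in 82 of 100 pairs of this kind in which this step leads the larger of the two differences comes from the motion of whole molecules. As in 67 of 100 pairs of this kind, the reaction with a hydrogen among the atoms whose bonds form or break has the lower zero-point step; this share is counted over all pairs of the kind, and asks only which zero-point step is the lower.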